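The ester `C[C:5](=[O:4])[O:9][CH2:6][CH2:3]C1CC1` is built around O9. On the acid side, the carbonyl carbon C5 carries a methyl group, a double bond to O4 and a single bond to O9. On the alcohol side, O9 is bonded to C6, a methylene carbon that is also bonded to C3. C3 is a second methylene carbon: it bears a cyclopropyl ring, joined through one ring carbon, and two hydrogens, of which H3 is the one that moves. The step as drawn is `C[C:5](=[O:4])[O:9][CH2:6][CH2:3]C1CC1>>C[C:5]([OH:4])=[O:9].C1CC1[CH:3]=[CH2:6]`. The step drawn here, read from left to right, is an ester pyrolysis (syn elimination of an acid from a carboxylic or carbonic ester).

Two bonds break: H3-C3, between a hydrogen and the carbon that bears the cyclopropyl ring, and C6-O9, the link between the alkyl chain and the ester oxygen. One bond forms: H3-O4, which joins that hydrogen to the carbonyl oxygen of the ester. Three further bonds change in order. C3-C6 rises to a double bond. O9-C5 rises to a double bond, and C5-O4 drops to a single bond, so that the two carbon-oxygen bonds at C5 exchange their drawn orders. The methyl group on C5 and the cyclopropyl ring on C3 hold no labelled atom, and both are drawn intact on the two sides of the arrow. One molecule gives two. What is new in them is a hydroxyl group at O4 in acetic acid, `C[C:5](=[O:9])[OH:4]`, and a terminal double bond in vinylcyclopropane, `[CH2:6]=[CH:3]C1CC1`, where C3 bears the ring and one hydrogen and C6 bears two hydrogens. At the saddle point the reacting atoms form a ring of six atoms, running C3, C6, O9, C5, O4, H3 and back to C3.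

Both barriers count from the reactant at its lowest located minimum, at B3LYP-D3(BJ)/def2-SVP, with geometries and harmonic frequencies of that level, as an ideal gas at 298.15 K and 1 atm; in this class one molecule passes through the saddle point. From electronic to Gibbs free energy a barrier adds three changes: zero-point energy, thermal enthalpy, and entropy times minus the temperature. This reaction's barrier: 50.0 kcal/mol in electronic energy, 44.0 kcal/mol in free energy; the correction is -6.0 kcal/mol. By itself the entropy term is -1.1 kcal/mol: on one molecule's way to the saddle point, translation and nearly all rotation stay as they were. 208 reactions counted for the class: a median correction of -4.8 kcal/mol, four in five between -5.8 kcal/mol and -3.8 kcal/mol; here it lies under that range. Taking 4.8 kcal/mol off the electronic barrier of each of these reactions gave the one in free energy to within 1.0 kcal/mol in at least four cases in five: the margin to keep. What the median correction gives here, 45.2 kcal/mol, misses the computed 44.0 kcal/mol by 1.2 kcal/mol: outside the margin.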